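Start at the reactant end of the path, where every bond is still as drawn on the left of the scheme: `C[CH:4]=[N+:5]=[N-:9].C[C:2]1=[CH:8]C1>>C[C@@H:4]1[N:5]=[N:9][C@@:2]2(C)C[C@@H:8]12`. The step drawn here, read from left to right, is a 1,3-dipolar cycloaddition of a diazo compound to an alkene.

Take the diazo compound. Its carbon, C4, carries one hydrogen and a methyl group and is joined by a double bond to N5. N5 bears the formal plus charge and is joined in turn to the end nitrogen, N9, which bears the formal minus charge. The three atoms C4, N5 and N9 make a chain, and its two ends, C4 and N9, are the atoms that take up new partners.

Now the alkene. It is a cyclopropene: a three-membered ring of C2, C8 and a methylene group, with the double bond between C2 and C8 inside the ring. The two ends of that double bond differ as drawn. C2 carries a methyl group, and C8 carries one hydrogen. The methylene group sits next to both of them and is bonded to each.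

Two bonds form in this step, and none breaks outright. C4-C8 is a new bond that joins the diazo carbon to the hydrogen-bearing ring carbon. N9-C2 is a new bond that joins the end nitrogen to the methyl-bearing ring carbon. C4-N5 drops to a single bond, and C8-C2 drops to a single bond. At the saddle point the reacting atoms form a ring of five atoms.

Read the right-hand side of the scheme next. The product has a five-membered ring made of C4, N5, N9, C2 and C8, with N5 and N9 doubly bonded as drawn and no formal charges left. The three-membered ring is still there, and it shares the C8-C2 bond with the new ring, so the product is a fused bicycle. C4 keeps its methyl group and its hydrogen, C2 keeps its methyl group, and C8 keeps its hydrogen. All three of these carbons are drawn as stereocentres in the product.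

At B3LYP-D3(BJ)/def2-SVP in the gas phase: electronic energies, counted from the complex of the two partners; a bond's progress is the share made of its change in Wiberg bond order between the path's two ends. 10.7 kcal/mol up to the saddle point, -55.9 kcal/mol from end to end of the path. At the saddle point C4-C8 measures 2.31 Å (bond order 0.27) and N9-C2 measures 2.43 Å (bond order 0.20). At the saddle point the two forming bonds have come 23% of their way on the mean; its class, 657 steps computed alike, has a median of 34%, with eight of ten from 27% to 39%: this step lies under the lower end of that span. Cut in two at their median reaction energy, -23.3 kcal/mol, these steps part so: the more downhill half has its saddle points at a median of 32%, the other half at 37%: in this class the bonds have come less far at the saddle points of the more downhill steps; this step is of the more downhill half. Its class beside two others computed alike, in the order of their median reaction energies; each gives that median and the median of how far the bonds have come at the saddle points: 233 steps of the kind a 1,3-dipolar cycloaddition of a diazo compound to an alkyne: -44.0 kcal/mol, 27%; this step's own class, 657 steps: -23.3 kcal/mol, 34%; 143 steps of the kind a [2+2] cycloreversion of a beta-lactone to a ketene and a carbonyl compound: +25.4 kcal/mol, 62%. Within 7 points of the median of this step's class: there lie eight of ten or more of its steps, and so much a next step of the class has to allow for; less far the more downhill that next step is. For steps of this kind the more reliable ωB97M-V/def2-TZVP puts the reaction energy about 8 kcal/mol lower than B3LYP-D3(BJ)/def2-SVP does, which would make it about -64 kcal/mol for this step. At ωB97M-V/def2-TZVP the median reaction energy for this step's class would be about -31 kcal/mol in place of -23.3 kcal/mol.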